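Note to self: work this one from the drawing. Read the reaction for what sits on the reacting atoms: `c1nccn1Cc1cc(c(C#N)cc1)Oc1cc([C:5]#[CH:6])ccc1.c1(F)ccc(cc1)C[N:3]=[N+:8]=[N-:7]>>c1(c(C#N)ccc(c1)Cn1ccnc1)Oc1cccc(c1)-[c:5]1[cH:6][n:3](Cc2ccc(cc2)F)[n:8][n:7]1`. On the alkyne side, C5 carries the aryl ring of the substrate, whose ether oxygen links it to the ring with the cyano group, and C6 carries hydrogen and nothing else. On the azide side, N3 carries the methylene group of the fluorobenzyl unit, N8 is the central nitrogen with the formal plus charge, and N7 is the terminal nitrogen with the formal minus charge. This is a cycloaddition of an azide to a terminal alkyne that gives the 1,4-triazole. The two forming bonds are C6-N3 and C5-N7. The drawn step breaks no bond outright, and C6-C5, N3-N8 and N8-N7 all stay bonded in the product. The product carries a new five-membered ring. OrbMol v2 (a neural network potential) gave both geometries and energies. The potential stands in for ωB97M-V/def2-TZVPD. A small network taught on like steps at the potential's target DFT level corrected geometries and energies alike.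

Now the open questions. C5 bears the aryl group and C6 bears hydrogen, while N3 bears the methylene group and N7 bears no substituent: do the two new contacts come out equal in length at the transition state, or is one of them the longer? C5-N7 in the transition structure, 2.20 Å, is longer than C6-N3, 2.08 Å. For comparison, the product has a C6-N3 distance of 1.34 Å at the product end of the path and a C5-N7 distance of 1.36 Å in the path's last minimum.

Next question: how much bonding do those contacts carry, and what has become of the alkyne and azide bonds in the same picture? For the bonds themselves, charges and Wiberg bond orders are those of GFN2-xTB. The two new bonds carry a C6-N3 bond order of 0.29 in the transition state and a C5-N7 bond order of 0.24. The alkyne unit shows a C6-C5 bond order of 2.53. The azide unit shows an N3-N8 bond order of 1.44 and an N8-N7 bond order of 2.13.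

Last questions: how large is the barrier, and where does the step finish? For the energies, gas-phase electronic energy is meant, measured from the complex of both partners. The calculation returns an activation barrier of 23.9 kcal/mol. The step finishes with an energy change of -71.6 kcal/mol, from start to end of the path. The start is one located arrangement of the partners, in one conformer, which need not be the lowest.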